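How high is the barrier when this ring ketone throws out carbon monoxide, and what does that figure really mean?

Start with the drawing. The molecule `CC(=O)N(C)[C:8]1=[CH:2][CH2:7][C:9](=[O:5])[CH2:3]1` holds a five-membered ring. Its ketone carbon is C9, which carries O5 and has a methylene carbon on each side, C3 and C7. The ring double bond joins C8 and C2, and C8 carries a nitrogen bearing a methyl group and an acetyl group. To reach the products, C7-C9 and C3-C9 break, and C9 leaves with O5 as carbon monoxide. C7-C2 rises to a double bond, C8-C3 rises to a double bond, C9-O5 rises to a triple bond, and C2-C8 drops to a single bond. What remains is the diene `C=CC(=C)N(C)C(C)=O`.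

From these structures the forecaster reasoned that two strong carbon-carbon single bonds must stretch in concert before anything is repaid. It reasoned that the new pi bonds and the strong carbon-oxygen bond would repay only part of that cost. The forecaster expected the whole reaction to be uphill on the electronic energy surface. It also expected the nitrogen lone pair on C8 to donate into the developing pi system, which should ease both the barrier and the reaction energy. The acetyl group should pull some of that lone pair away.

Now to the energies. The level is ωB97M-V/def2-TZVP//B3LYP-D3(BJ)/def2-SVP in the gas phase and the energies are given in electronic energy, unless something else is named; a barrier is counted from the reactant at its lowest located minimum. For this step the calculation arrives at a barrier of 55.4 kcal/mol in electronic energy above the reactant at its lowest located minimum at ωB97M-V/def2-TZVP//B3LYP-D3(BJ)/def2-SVP in the gas phase. The blind forecast of 52.0 kcal/mol for the barrier in electronic energy above the reactant at its lowest located minimum at ωB97M-V/def2-TZVP//B3LYP-D3(BJ)/def2-SVP in the gas phase came out 3.4 kcal/mol too low. On the product side stand the diene and carbon monoxide, with a 24.4 kcal/mol reaction energy in electronic energy between the separate, relaxed molecules of the two sides at ωB97M-V/def2-TZVP//B3LYP-D3(BJ)/def2-SVP in the gas phase. The blind forecast of 20.0 kcal/mol for the reaction energy in electronic energy between the separate, relaxed molecules of the two sides at ωB97M-V/def2-TZVP//B3LYP-D3(BJ)/def2-SVP in the gas phase came out 4.4 kcal/mol too low.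

Now back to what the figure means. The first thing to ask is where the count starts. The path offers a second starting point of its own. Seen from there, the same saddle point carries a barrier of 54.1 kcal/mol in electronic energy above the minimum at the reactant end of the path at ωB97M-V/def2-TZVP//B3LYP-D3(BJ)/def2-SVP in the gas phase.

The next thing to ask about is the method. The barrier in electronic energy above the reactant at its lowest located minimum in the gas phase, always with the saddle point and the minima on both sides as optimised at B3LYP-D3(BJ)/def2-SVP, comes to 53.2 kcal/mol at B3LYP-D3(BJ)/def2-SVP, 49.2 kcal/mol at B3LYP-D3(BJ)/def2-TZVP, 55.2 kcal/mol at M06-2X/6-31G(d), 53.7 kcal/mol at M06-2X/def2-TZVP and 55.4 kcal/mol at ωB97M-V/def2-TZVP. Each method can also be read against the level that supplied the geometries. Take the first of them: set against B3LYP-D3(BJ)/def2-SVP, B3LYP-D3(BJ)/def2-TZVP//B3LYP-D3(BJ)/def2-SVP lowers the barrier, counted from the reactant at its lowest located minimum, by 4.1 kcal/mol, both in electronic energy in the gas phase. Next, set against B3LYP-D3(BJ)/def2-SVP, M06-2X/6-31G(d)//B3LYP-D3(BJ)/def2-SVP raises the barrier, counted from the reactant at its lowest located minimum, by 1.9 kcal/mol, both in electronic energy in the gas phase. Finally, set against B3LYP-D3(BJ)/def2-SVP, M06-2X/def2-TZVP//B3LYP-D3(BJ)/def2-SVP moves the barrier, counted from the reactant at its lowest located minimum, by 0.5 kcal/mol, which counts as about the same, both in electronic energy in the gas phase.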